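`COC(=O)[C:2]1=[C:4](C)[C:5](=[O:10])[C:6](=[O:8])[O:7]1`

The reactant is a five-membered ring with four carbons and one oxygen. Going round it: O7 is bonded to C2 and to C6. C6 carries O8 as a carbonyl oxygen and is bonded on its other side to C5, which carries O10 as a second carbonyl oxygen. So C6 and C5 are neighbouring carbonyl carbons, and C6 sits between O7 and C5. C5 is bonded to C4, which bears a methyl group. C4 is double-bonded to C2, and C2 bears the methyl ester group and closes the ring through O7. The ester group and the methyl group stand on the two ends of the ring double bond.

Here is the reaction as drawn: `COC(=O)[C:2]1=[C:4](C)[C:5](=[O:10])[C:6](=[O:8])[O:7]1>>COC(=O)[C:2]([C:4](C)=[C:5]=[O:10])=[O:7].[C-:6]#[O+:8]`.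

The step drawn here, read from left to right, is a loss of carbon monoxide from a furan-2,3-dione to an alpha-oxoketene.

Reading the two sides against each other: O7-C6 breaks and C6-C5 breaks, and those are the two bonds that go. C6 leaves with O8 as carbon monoxide, C6-O8 rises to a triple bond, and the ring is gone. O7 stays on C2, and O7-C2 rises to a double bond, so C2 ends as a ketone carbon between the ester group and C4. C4-C2 drops to a single bond. C5-C4 rises to a double bond, and C5 keeps O10, which gives the ketene end of the open chain, with the methyl group still on C4.

Two conventions for these notes. By bond order is meant the Wiberg bond order in the IAO basis, by charge the IAO charge. What follows is electronic energy at B3LYP-D3(BJ)/def2-SVP in the gas phase wherever nothing else is named, with each barrier counted from the minimum at the reactant end of the path.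

Start with the two ring bonds at C6, O7-C6 and C6-C5: 3% into the stretch of the path in which the bonds change, the electronic energy at B3LYP-D3(BJ)/def2-SVP in the gas phase stands at 8.1 kcal/mol above the minimum at the reactant end of the path; O7-C6 is 1.50 Å long (bond order 0.86), C6-C5 is 1.63 Å long (0.83).

Where on the path does the transition state lie? The transition state lies at 50% of the stretch of the path in which the bonds change. How high does the climb go? It comes out as a 33.0 kcal/mol barrier in electronic energy above the minimum at the reactant end of the path at B3LYP-D3(BJ)/def2-SVP in the gas phase. Beside it stands a 32.2 kcal/mol barrier in electronic energy above the minimum at the reactant end of the path at ωB97M-V/def2-TZVP//B3LYP-D3(BJ)/def2-SVP in the gas phase.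

Which of O7-C6 and C6-C5 has come further at the transition state? O7-C6 is further along than C6-C5 at the transition state. And how far have the two gone between them at that point? The two breaking bonds have made 70% of their change in bond order at the transition state, on average: by that measure (under 40% early, over 60% late) it is late; where it lies on the way, in per cent of the stretch, is another measure.

Do they change together or one after the other? Along the path O7-C6 changes before C6-C5. On the scale of the stretch, O7-C6 reaches half of its change at 24% of the stretch of the path in which the bonds change, and C6-C5 reaches half of its change at 44% of that stretch.

Now C6 again, with its bonds to O7 and C5: 75% into the stretch of the path in which the bonds change, the electronic energy at B3LYP-D3(BJ)/def2-SVP in the gas phase stands at 30.9 kcal/mol above the minimum at the reactant end of the path; O7-C6 is 2.33 Å long (bond order 0.11), C6-C5 is 2.41 Å long (0.13). The point at 75% of that stretch is not the path's end: its energy stands 8.6 kcal/mol above the minimum at the product end of the path. The whole step carries a reaction energy of 22.3 kcal/mol in electronic energy between the minima at the two ends of the path at B3LYP-D3(BJ)/def2-SVP in the gas phase.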